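`COC(=O)O[C:6]1=[CH:4][C@H:5](C)[S:3](=O)(=O)[CH2:7]1>>COC(=O)O[C:6](/[CH:4]=[CH:5]/C)=[CH2:7].O=[S:3]=O`

`CC(=O)OC[C:6]1=[CH:4][C@H:5](C)[S:3](=O)(=O)[CH2:7]1>>CC(=O)OC[C:6](/[CH:4]=[CH:5]/C)=[CH2:7].O=[S:3]=O`

The two reactions shown share their class: either one, taken from left to right as drawn, is a cheletropic loss of sulfur dioxide from a 3-sulfolene to a diene.

One group separates the two starting rings, and it stands on C6: the methoxycarbonyloxy member carries a methoxycarbonyloxy group there, the acetoxymethyl member an acetoxymethyl group. On the left-hand side of each reaction stands one molecule, a five-membered ring of C6, C4, C5, S3 and C7, with two oxygens on the sulfur. On the right-hand side stand two molecules: sulfur dioxide, which holds S3, and an open-chain diene running C7, C6, C4, C5. The same bonds change in both members. C5-S3 breaks and C7-S3 breaks, and S3 has no bond to carbon on the right-hand side. C5-C4 rises to a double bond, C6-C7 rises to a double bond, and C4-C6 drops to a single bond. The changed group sits directly on C6 on both sides, and C6 is an atom whose bonds change: in the ring it is double-bonded to C4 and single-bonded to C7, and in the diene it is single-bonded to C4 and double-bonded to C7. In the methoxycarbonyloxy member an oxygen is the atom bonded to C6; in the acetoxymethyl member a methylene carbon stands between C6 and the ester oxygen.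

Either member's reaction energy is a difference between the separate, relaxed molecules of the two sides: right-hand side less left-hand side; neither the kind of energy nor the medium changes: each number is an electronic reaction energy in the gas phase; the same structures, those optimised at B3LYP-D3(BJ)/def2-SVP, are used at both levels; a difference of 1.0 kcal/mol or less is too close to call; above that, the lower reaction energy is the more negative or less positive one.

At B3LYP-D3(BJ)/def2-SVP, 6.4 kcal/mol is computed as the reaction energy of the methoxycarbonyloxy member, 8.8 kcal/mol as that of the acetoxymethyl member; the two differ by 2.4 kcal/mol, with the methoxycarbonyloxy member the lower.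

At B3LYP-D3(BJ)/def2-TZVP the methoxycarbonyloxy member shows a reaction energy of 11.0 kcal/mol, the acetoxymethyl member one of 13.1 kcal/mol: the methoxycarbonyloxy member is lower in reaction energy by 2.1 kcal/mol.

The difference, the acetoxymethyl member's reaction energy less the methoxycarbonyloxy member's, is what a formal exchange would cost or give: the acetoxymethyl member's reaction forwards together with the methoxycarbonyloxy member's backwards.

Putting B3LYP-D3(BJ)/def2-TZVP in place of B3LYP-D3(BJ)/def2-SVP shifts the methoxycarbonyloxy member's reaction energy by +4.6 kcal/mol and the acetoxymethyl member's by +4.3 kcal/mol; with its sign, the difference is +2.4 kcal/mol before and +2.1 kcal/mol after the change, 0.3 kcal/mol apart.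

In this class, where 397 pairs of 293 reactions are counted, the median sizes are 4.3 kcal/mol for the shift of a reaction energy and 0.5 kcal/mol for the change of a difference; in eight pairs out of ten the change stays at 1.1 kcal/mol or less; of 300 pairs with a lower member at B3LYP-D3(BJ)/def2-SVP, that member is still the lower at B3LYP-D3(BJ)/def2-TZVP in 274, the other one in none, and the call is too close in 26; this pair was itself counted.

On a further pair from this class, carry the difference at B3LYP-D3(BJ)/def2-SVP over unchanged; eight times out of ten the difference at B3LYP-D3(BJ)/def2-TZVP lies within 1.1 kcal/mol of that; the ranking is kept in 274 of 300 ranked pairs; for a single reaction energy the median shift is 4.3 kcal/mol, two times the difference's 0.5 kcal/mol or more; the 1.1 kcal/mol reflects how the differences scatter, not how accurate either level is.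

Carried over unchanged, this pair's difference would be off by 0.3 kcal/mol, within the 1.1 kcal/mol allowed; and the methoxycarbonyloxy member keeps the lower reaction energy from B3LYP-D3(BJ)/def2-SVP to B3LYP-D3(BJ)/def2-TZVP.

How often such an estimate holds was counted on some computed cases of the class; for further cases it may hold less often.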